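Notes to self on what "the barrier" means for this cycloaddition. Start with the drawn structures. The diene `F/[CH:1]=[CH:2]/[CH:5]=[CH2:4]` carries a fluorine on C1 and nothing but hydrogens on C2, C5 and C4. The aldehyde `CC(C)[CH:9]=[O:3]` has an isopropyl group on C9, next to O3. In the product `CC(C)[C@@H:9]1[CH2:4][CH:5]=[CH:2][C@@H:1](F)[O:3]1` the bonds C4-C9 and C1-O3 are new. C5-C2 rises to a double bond. C4-C5 drops to a single bond, C2-C1 drops to a single bond, and C9-O3 drops to a single bond. The reacting atoms make a ring of six at the transition state, which is exo. In the product, fluorine and O3 both sit on C1.

What would one expect without a computer? The forecaster reasoned that fluorine pulls electron density out of the diene and should make it a poorer partner for an aldehyde with no acid around. The forecaster judged the pairing electronically mismatched, so it expected a barrier above that of an all-carbon case. The isopropyl group was expected to add only a mild penalty to the approach. For the reaction energy, the forecaster argued that giving up the carbonyl double bond should pay back less than in the all-carbon reaction. It reasoned that oxygen lone pairs donating into the carbon-fluorine bond on C1 would offset part of this.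

Convention before any energy: the level is ωB97M-V/def2-TZVP//B3LYP-D3(BJ)/def2-SVP in the gas phase and the energies are given in electronic energy, unless something else is named; a barrier is counted from the separated molecules. For this saddle point the calculation gives a 24.2 kcal/mol barrier in electronic energy above the separated molecules at ωB97M-V/def2-TZVP//B3LYP-D3(BJ)/def2-SVP in the gas phase. On the height of the climb, the blind forecast of 29.0 kcal/mol for the barrier in electronic energy above the separated molecules at ωB97M-V/def2-TZVP//B3LYP-D3(BJ)/def2-SVP in the gas phase came out 4.8 kcal/mol too high. The energy of the whole step comes out as a reaction energy of -36.2 kcal/mol in electronic energy between the separate, relaxed molecules of the two sides at ωB97M-V/def2-TZVP//B3LYP-D3(BJ)/def2-SVP in the gas phase. The blind forecast of -17.0 kcal/mol for the reaction energy in electronic energy between the separate, relaxed molecules of the two sides at ωB97M-V/def2-TZVP//B3LYP-D3(BJ)/def2-SVP in the gas phase came out 19.2 kcal/mol too high.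

Now the same saddle point in other kinds of energy. Zero-point energy is the vibrational energy a molecule keeps even in its lowest vibrational state. Adding it leaves a 26.5 kcal/mol barrier in electronic energy with zero-point energy above the separated molecules at ωB97M-V/def2-TZVP//B3LYP-D3(BJ)/def2-SVP in the gas phase. The thermal step comes next: going from electronic energy to enthalpy at B3LYP-D3(BJ)/def2-SVP in the gas phase raises the barrier, counted from the separated molecules, by 1.2 kcal/mol. Then the free energy: going from electronic energy to free energy (harmonic, 1 atm) at B3LYP-D3(BJ)/def2-SVP in the gas phase raises the barrier, counted from the separated molecules, by 15.6 kcal/mol. With the other treatment of the low modes I get a 40.3 kcal/mol barrier in free energy (low modes after Grimme, 1 atm) above the separated molecules at ωB97M-V/def2-TZVP//B3LYP-D3(BJ)/def2-SVP in the gas phase. Changing the standard state as well, the number to quote is a 38.4 kcal/mol barrier in free energy (low modes after Grimme, 1 M) above the separated molecules at ωB97M-V/def2-TZVP//B3LYP-D3(BJ)/def2-SVP in the gas phase.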